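Given the step `C/[C:4](=[CH:5]/[C:1](c1ccc(F)cc1)=[O:6])[O:9][SiH3:8]>>C[C:4](/[CH:5]=[C:1](/c1ccc(F)cc1)[O:6][SiH3:8])=[O:9]`, which bonds change between which atoms, and how high is its barrier?

A methyl group sits on C4, a phenyl ring with fluorine para to C1 sits on C1, and C5, which links C4 and C1, carries one hydrogen. The step drawn here, read from left to right, is a 1,5-shift of a silyl group between the two oxygens of a silyl enol ether of a 1,3-dicarbonyl compound.

The reactant is the silyl enol ether of the methyl end: Si8, with its three hydrogens, stands on O9, and O9 is singly bonded to C4. C4 is double-bonded to C5, with O9 and C1 drawn on the same side of that double bond, and C1 is a ketone carbon carrying O6. The product is the silyl enol ether of the aryl end, a methyl ketone at C4, with O6 and C4 drawn on the same side of the new double bond. O6-Si8 forms and O9-Si8 breaks, as Si8 passes from O9 to O6. C4-O9 rises to a double bond and C5-C4 drops to a single bond. C1-C5 rises to a double bond and O6-C1 drops to a single bond.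

The structures are the gas-phase ones throughout, and a solvent model is laid on them in single-point calculations; every barrier is taken from the reactant at its lowest located minimum; the level is B3LYP-D3(BJ)/def2-SVP throughout, and the kind of energy is electronic. In a conductor-like polarizable continuum model of acetonitrile this step's barrier is 2.5 kcal/mol; in the SMD (solvation model based on density) continuum model of acetonitrile it is 2.3 kcal/mol, and the shift is -0.2 kcal/mol. Across the 171 steps counted in this class, the median of the shifts is -0.2 kcal/mol, and -0.3 kcal/mol to -0.2 kcal/mol is the span of eight in ten; this step is one of the counted; it lies at the upper edge of that span. Should a further step of the class come up, take 0.2 kcal/mol off its barrier in the conductor-like model of acetonitrile to estimate the one in the SMD model of acetonitrile; that estimate has a margin of 0.1 kcal/mol, the farthest that the span runs from its median; no error of a continuum model is in that margin, only the spread of the shift. For the step at hand, 2.5 kcal/mol less 0.2 kcal/mol gives 2.3 kcal/mol, the very value computed in the SMD model of acetonitrile, to the tenth; with nothing taken off the gap would be 0.2 kcal/mol.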